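A: We begin with this structure: `c1[c:4]([c:5]([cH:3]cc1)-[c:9]1[c:2](n(c2ccc(Cl)[cH:8][c:10]12)C)[C:1](O)=O)[F:7]`.

B: Start at the methyl group on the indole nitrogen. That nitrogen is bonded to C2, and C2-C1 leads out to the carboxylic acid.

A: Stepping on around the indole ring from C2, we reach C9. The far benzene ring of the indole carries a chlorine, and it stays away from our story.

B: At C9 the path leaves the indole along C9-C5 and enters a phenyl ring. C9-C5 is the moving part.

A: The step is the passage of two linked aromatic rings through one plane.

B: Which atoms flank that bond on each side?

A: Next to the axis, C4 bears a fluorine, C3 bears a hydrogen, C2 bears an acyl carbon and C10 belongs to a fused ring.

B: And which atoms have to pass each other during the turn?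

A: Going through the plane brings C2 past C3 and C10 past C4.

B: Where do our geometries come from?

A: Behind the structures and energies stands OrbMol v2, which is a neural network potential.

B: How do the ring planes stand at each point along the path?

A: At the saddle point the angle between the two ring planes comes to 1°; it is about 60° before the turn and about 60° after the turn. The torsion C2-C9-C5-C4 measures -178° at the saddle.

B: Does the bond between the rings change in length, and what happens to the angle at C9?

A: Before the turn C9-C5 is 1.47 Å, at the saddle point 1.49 Å, after the turn 1.47 Å. The angle C2-C9-C5 is 129° before the turn, 123° at the transition state and 129° after the turn.

B: Which atoms come nearest each other on the two edges of the passage?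

A: On the edge where C2 faces C3, the closest contact at the transition state is C1···H3 at 2.15 Å. Where C10 passes C4, the nearest approach is H8···F7 at 1.97 Å.

B: Does the acid group stay still while the rings pass?

A: The group joined through C2-C1 turns as well.

B: How faithful is the method behind these geometries?

A: The potential approximates ωB97M-V in def2-TZVPD.

B: Then give me the energies, and tell me what they are measured against.

A: The measure is gas-phase electronic energy, from the first minimum. The passage costs a 13.4 kcal/mol barrier. The path was traced from a single starting conformer.

B: And what do we read for the return and for the end point?

A: The same path gives 11.6 kcal/mol for the reverse step. The second minimum sits 1.8 kcal/mol above the first.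

B: Which passage does all of this cover?

A: Only this passage was computed, not the one that brings C2 past C4.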